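`C/[C:6](=[N:3]/O)[CH2:8][C:9](=O)[OH:1]`

A methyl group and the oxime nitrogen N3 sit on C6, and the methylene carbon C8 links C6 to the carboxylic acid carbon C9: `C/[C:6](=[N:3]/O)[CH2:8][C:9](=O)[OH:1]>>C[C:6]([NH:3]O)=[CH2:8].O=[C:9]=[O:1]`. A hydrogen-nitrogen bond forms, a carbon-carbon bond breaks, a hydrogen-oxygen bond breaks, a carbon-carbon single bond becomes a double bond, a carbon-oxygen single bond becomes a double bond and a carbon-nitrogen double bond becomes a single bond: this step and the other members of its class, steps that start from one molecule, taken from a public data set and computed anew, share this pattern of bonds. Of a structure only the changing bonds, and which of them have an atom in common, decide on membership; 10 non-hydrogen atoms is the largest member's size. The reactant `C/[C:6]([CH2:8][C:9](=O)[OH:1])=[N:3]/O` is an oxime, and its nitrogen N3 bears a hydroxyl group and a double bond to C6. C8 carries two hydrogens. C9 bears a carbonyl oxygen and the hydroxyl oxygen O1, which carries H1. The hydrogen H1 passes from O1 to N3: O1-H1 breaks and N3-H1 forms. C8-C9 breaks as well, and C9-O1 rises to a double bond, which gives `O=[C:9]=[O:1]`, carbon dioxide. On the other side of the broken bond, C8-C6 rises to a double bond and C6-N3 drops to a single bond. At the saddle point the reacting atoms form a ring of six atoms: N3, H1, O1, C9, C8 and C6. The second product, `C=C(C)NO`, is an enamine with a terminal methylene group, and its nitrogen now bears a hydrogen beside the hydroxyl group. Gas phase, electronic energies, barriers from the minimum at the reactant end of the path; the geometries come from B3LYP-D3(BJ)/def2-SVP. At B3LYP-D3(BJ)/def2-SVP this step's barrier is 42.8 kcal/mol, at ωB97M-V/def2-TZVP 46.0 kcal/mol: a move by +3.2 kcal/mol. That move has a median of +5.1 kcal/mol in its class (31 steps computed alike) and runs from +3.4 kcal/mol to +7.3 kcal/mol in eight of ten: this step lies under the lower end of that span. Take the barrier at B3LYP-D3(BJ)/def2-SVP of a next step computed alike and add the median of its class; the barrier at ωB97M-V/def2-TZVP should lie within 2.2 kcal/mol of that: in the class itself that held for eight of ten or more of the steps. With nothing added this step's barriers at B3LYP-D3(BJ)/def2-SVP and at ωB97M-V/def2-TZVP lie 3.2 kcal/mol apart; adding the median gives 47.9 kcal/mol and leaves 1.9 kcal/mol: within the allowance; that allowance is the span's longer side from the median: a step can lie beyond the end nearer the median and within the allowance. This step belongs to the 31 steps counted.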